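Can you walk me through what changes in `CC(C)Oc1ccc[c:3]([C:6](=O)[N:8]=[N+:7]=[N-:9])c1>>CC(C)Oc1ccc[c:3]([N:8]=[C:6]=O)c1.[N:7]#[N:9]`, and how large its barrier is?

Two bonds have to break, C3-C6 and N8-N7, and one has to form, C3-N8. As drawn, from left to right, this step is a Curtius rearrangement.

The reactant is a benzene ring with two substituents, and one ring carbon bearing hydrogen stands between them. One substituent is an isopropoxy group: its oxygen joins the ring, and its central carbon carries two methyl groups. It takes part in none of the bond changes. The other substituent is an acyl azide, and it holds every reacting atom apart from C3, the ring carbon that bears it. C3 keeps both of its ring neighbours in the reactant and in the product.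

C6 is the carbonyl carbon. It is singly bonded to C3 and to N8, and doubly bonded to an oxygen. N8 is the azide nitrogen joined to C6, with a single bond on that side and a double bond to N7. N7 carries the formal positive charge and has double bonds to N8 and to N9. N9 is the terminal atom: it carries the formal negative charge and bears nothing else. The two formal charges stand on neighbouring atoms and cancel, so the reactant is neutral overall.

Two further bonds change order. C6-N8 rises to a double bond. N7-N9, drawn double in the reactant, is a triple bond in the second product, so N7 and N9 form dinitrogen, a neutral molecule with both formal charges gone. The ring now bears an isocyanate group through C3-N8, with C6 between N8 and the oxygen, doubly bonded to each.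

Counted from the reactant at its lowest located minimum; in this class one molecule passes through the saddle point; all at B3LYP-D3(BJ)/def2-SVP, geometries and harmonic frequencies too, as an ideal gas at 298.15 K and 1 atm. A Gibbs free energy of activation adds to the electronic barrier the changes in zero-point energy, thermal enthalpy and, times minus the temperature, entropy. The barrier goes from 41.0 kcal/mol in electronic energy to 36.6 kcal/mol in free energy: by -4.4 kcal/mol. By itself the entropy term is -1.8 kcal/mol: on one molecule's way to the saddle point, translation and nearly all rotation stay as they were. In the 220 reactions counted for this class the median correction is -3.6 kcal/mol, four in five from -4.9 kcal/mol to -3.1 kcal/mol; here it lies inside that range. A margin of 1.3 kcal/mol around the electronic barrier less 3.6 kcal/mol took in at least four in five of these reactions: keep it for a further reaction. Here: 41.0 kcal/mol less 3.6 kcal/mol leaves 37.4 kcal/mol, against 36.6 kcal/mol computed: 0.8 kcal/mol apart, inside the margin. On the same geometries the more reliable ωB97M-V/def2-TZVP gives this step an electronic barrier of 31.8 kcal/mol.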